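Notes to self on the rearrangement `COC[C@H:1]([CH:4]=[CH2:2])[O:5][C:3]#[N:9]>>COC/[CH:1]=[CH:4]/[CH2:2][N:9]=[C:3]=[O:5]`. On seeing the structures, the forecaster thought of a sigmatropic shift running through a cyclic array of the reacting atoms. What the drawing itself says: the cyanate oxygen O5 sits on C1, which also carries the methoxymethyl group and the vinyl group made of C4 and C2. N9-C2 forms. O5-C1 breaks. The double bond moves over from C4-C2 to C1-C4, C3-N9 drops from a triple to a double bond, C3-O5 rises to a double bond, and the cyanate group ends up as an isocyanate group bound through nitrogen. The reacting atoms C1, C4, C2, N9, C3 and O5 close a ring of six at the transition state.

The forecaster reasoned that the heteroatoms should polarise the transition state, with oxygen expected to leave carrying negative charge and the allyl part expected to turn cationic. It reasoned that the methoxymethyl group on C1 would help only weakly as a donor. The forecaster concluded that the barrier should lie under that of an all-carbon shift of the same kind. The forecaster pictured a dissociative transition state, in which the breaking carbon-oxygen bond would already be stretched and the new nitrogen-carbon bond would still be long. The forecaster argued that the product should be much more stable than the cyanate, and that the carbon-oxygen bond would go early. From these two points the forecaster inferred that the transition state would come early on the path.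

Now the calculation, geometry to begin with. The breaking bond starts with O5-C1 at 1.49 Å at the reactant end of the path. In the optimised saddle point I find O5-C1 at 2.05 Å at the transition state. On this length, the forecast of 2.05 Å for O5-C1 came out exactly right, which counts as a hit. The other end of the ring has N9-C2 at 2.46 Å, on its way to N9-C2 at 1.45 Å at the product end of the path. The blind forecast of 2.20 Å for N9-C2 at the transition state came out 0.26 Å too short. The saddle point carries a single imaginary frequency of 258i cm-1; of the stretching of the two forming and breaking bonds in the imaginary mode, O5-C1 makes up 52%.

Next question: how high is it? Convention for the energies: what follows is electronic energy at ωB97M-V/def2-TZVP on geometries from B3LYP-D3(BJ)/def2-SVP in the gas phase wherever nothing else is named, with each barrier counted from the reactant at its lowest located minimum. The climb comes out as an 18.0 kcal/mol barrier in electronic energy above the reactant at its lowest located minimum at ωB97M-V/def2-TZVP//B3LYP-D3(BJ)/def2-SVP in the gas phase. For the height, the blind forecast of 25.0 kcal/mol for the barrier in electronic energy above the reactant at its lowest located minimum at ωB97M-V/def2-TZVP//B3LYP-D3(BJ)/def2-SVP in the gas phase came out 7.0 kcal/mol too high. The other energy worth keeping in these notes is a reaction energy in electronic energy between the separate, relaxed molecules of the two sides at ωB97M-V/def2-TZVP//B3LYP-D3(BJ)/def2-SVP in the gas phase that comes to -25.9 kcal/mol.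

Last question: how far along the path does the saddle point sit? A word on definitions: the bond orders are of Wiberg's kind, in the IAO basis and the charges are IAO charges, at B3LYP-D3(BJ)/def2-SVP. For the two bonds that are made and broken, the computed structure shows an O5-C1 bond order of 0.32 at the transition state and an N9-C2 bond order of 0.17. As progress, O5-C1 has made 61% of its change in bond order, while N9-C2 has made 17% of its change in bond order. Apart from C3-N9, the bonds that only change order stand at a C3-O5 bond order of 1.50, a C1-C4 bond order of 1.35 and a C4-C2 bond order of 1.61. The two forming and breaking bonds have made 39% of their change in bond order on average. As to the position of the saddle point, the blind forecast that the transition state would be early holds: this is an early transition state.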